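Take the structures as drawn: `C/[N:2]=[CH:1]/[CH:5]=[C:3](/c1ccc(Br)cc1)[O:8][C:4](C)=O>>C[N:2](/[CH:1]=[CH:5]\[C:3](c1ccc(Br)cc1)=[O:8])[C:4](C)=O`. N2 carries a methyl group and a double bond to C1. C5 stands between C1 and C3. C3 carries the bromophenyl ring and O8, and O8 carries the acetyl group through C4. As drawn, from left to right, this step is a 1,5-shift of an acyl group from oxygen to nitrogen.

What has to change? N2-C4 forms and O8-C4 breaks. C1-C5 rises to a double bond, and so does C3-O8. N2-C1 drops to a single bond, and so does C5-C3.

What could be said before any calculation? The forecaster reasoned that the imine nitrogen should be a real nucleophile and that the enol oxygen should be a good leaving partner. It pictured one concerted passage through a compact ring. It expected a barrier ordinary for a neutral acyl transfer. The forecaster argued that an amide and a conjugated aryl ketone should lie below an ester of an enol. It expected a clearly downhill step.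

How high is the climb, and counted from where? Before any number, the terms need fixing: unless something else is named, an energy here is an electronic energy at ωB97M-V/def2-TZVP on geometries from B3LYP-D3(BJ)/def2-SVP in the gas phase, and a barrier is counted from the reactant at its lowest located minimum. For this step the calculation finds a barrier of 10.3 kcal/mol in electronic energy above the reactant at its lowest located minimum at ωB97M-V/def2-TZVP//B3LYP-D3(BJ)/def2-SVP in the gas phase. The blind forecast of 27.0 kcal/mol for the barrier in electronic energy above the reactant at its lowest located minimum at ωB97M-V/def2-TZVP//B3LYP-D3(BJ)/def2-SVP in the gas phase was 16.7 kcal/mol too high.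

Is that bare number the one to quote? Zero-point energy brings a barrier of 10.6 kcal/mol in electronic energy with zero-point energy above the reactant at its lowest located minimum at ωB97M-V/def2-TZVP//B3LYP-D3(BJ)/def2-SVP in the gas phase. Enthalpy gives a barrier of 9.7 kcal/mol in enthalpy above the reactant at its lowest located minimum at ωB97M-V/def2-TZVP//B3LYP-D3(BJ)/def2-SVP in the gas phase. Free energy comes next, with a barrier of 13.0 kcal/mol in free energy (harmonic, 1 atm) above the reactant at its lowest located minimum at ωB97M-V/def2-TZVP//B3LYP-D3(BJ)/def2-SVP in the gas phase. A change of standard state leads to a barrier of 13.0 kcal/mol in free energy (harmonic, 1 M) above the reactant at its lowest located minimum at ωB97M-V/def2-TZVP//B3LYP-D3(BJ)/def2-SVP in the gas phase.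

The soft vibrations need a second look. The treatment of low modes after Grimme gives each vibration an entropy between that of a harmonic oscillator and that of a free rotor, closer to the rotor the softer the vibration, while zero-point energy and enthalpy stay harmonic. That treatment yields a barrier of 12.1 kcal/mol in free energy (low modes after Grimme, 1 atm) above the reactant at its lowest located minimum at ωB97M-V/def2-TZVP//B3LYP-D3(BJ)/def2-SVP in the gas phase. Its other standard state yields a barrier of 12.1 kcal/mol in free energy (low modes after Grimme, 1 M) above the reactant at its lowest located minimum at ωB97M-V/def2-TZVP//B3LYP-D3(BJ)/def2-SVP in the gas phase.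

How much hangs on the method? Keeping the structures of the saddle point and of the minima on both sides as B3LYP-D3(BJ)/def2-SVP gave them, the barrier in electronic energy above the reactant at its lowest located minimum in the gas phase is 7.2 kcal/mol at B3LYP-D3(BJ)/def2-SVP, 9.7 kcal/mol at B3LYP-D3(BJ)/def2-TZVP, 5.7 kcal/mol at PBE0-D3(BJ)/def2-SVP, 10.8 kcal/mol at ωB97X-D/def2-TZVP and 10.3 kcal/mol at ωB97M-V/def2-TZVP. Taken one at a time, going from B3LYP-D3(BJ)/def2-SVP to B3LYP-D3(BJ)/def2-TZVP//B3LYP-D3(BJ)/def2-SVP, in electronic energy in the gas phase, raises the barrier, counted from the reactant at its lowest located minimum, by 2.5 kcal/mol. Next, going from B3LYP-D3(BJ)/def2-SVP to PBE0-D3(BJ)/def2-SVP//B3LYP-D3(BJ)/def2-SVP, in electronic energy in the gas phase, lowers the barrier, counted from the reactant at its lowest located minimum, by 1.5 kcal/mol. Then, going from B3LYP-D3(BJ)/def2-SVP to ωB97X-D/def2-TZVP//B3LYP-D3(BJ)/def2-SVP, in electronic energy in the gas phase, raises the barrier, counted from the reactant at its lowest located minimum, by 3.5 kcal/mol.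

What does a surrounding continuum do? Going from the gas phase to a conductor-like polarizable continuum model of acetonitrile at B3LYP-D3(BJ)/def2-SVP, in electronic energy, moves the barrier, counted from the reactant at its lowest located minimum, by 0.7 kcal/mol, which counts as about the same. Going from the gas phase to the SMD (solvation model based on density) continuum model of acetonitrile at B3LYP-D3(BJ)/def2-SVP, in electronic energy, moves the barrier, counted from the reactant at its lowest located minimum, by 0.9 kcal/mol, which counts as about the same. Going from the gas phase to a conductor-like polarizable continuum model of toluene at B3LYP-D3(BJ)/def2-SVP, in electronic energy, moves the barrier, counted from the reactant at its lowest located minimum, by 0.3 kcal/mol, which counts as about the same. Going from the gas phase to the SMD (solvation model based on density) continuum model of toluene at B3LYP-D3(BJ)/def2-SVP, in electronic energy, lowers the barrier, counted from the reactant at its lowest located minimum, by 1.1 kcal/mol.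

Where does the step lead? The step has a reaction energy in electronic energy between the minima at the two ends of the path at B3LYP-D3(BJ)/def2-SVP in the gas phase that comes to -6.7 kcal/mol. It also has a reaction energy in electronic energy between the minima at the two ends of the path at ωB97M-V/def2-TZVP//B3LYP-D3(BJ)/def2-SVP in the gas phase that comes to -6.4 kcal/mol. The two sides show a reaction energy in electronic energy between the separate, relaxed molecules of the two sides at ωB97M-V/def2-TZVP//B3LYP-D3(BJ)/def2-SVP in the gas phase that comes to -9.8 kcal/mol. The blind forecast of -18.0 kcal/mol for the reaction energy in electronic energy between the separate, relaxed molecules of the two sides at ωB97M-V/def2-TZVP//B3LYP-D3(BJ)/def2-SVP in the gas phase was 8.2 kcal/mol too low.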